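Look at the drawing first: `CC[C@@:9]1(c2ccccc2OC)[CH2:6][C:1](=O)[O:5]1>>CC[C:9](c1ccccc1OC)=[CH2:6].O=[C:1]=[O:5]`. The starting material carries a four-membered lactone ring. C9 holds an ethyl group and a benzene ring with a methoxy group on the carbon next to the point of attachment, and it is also bonded to the ring oxygen O5 and the methylene carbon C6. C1 is the carbonyl carbon, bonded to C6 and O5. The step drawn here, read from left to right, is a loss of carbon dioxide from a beta-lactone ([2+2] cycloreversion to an alkene). Two bonds break, C6-C1 and C9-O5. On the right-hand side, C6-C9 rises to a double bond in the alkene, and O5-C1 rises to a double bond in the carbon dioxide.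

A chemist planning this step wants one number for the climb. How high is the saddle point? Does that figure stay put when the kind of energy changes? How far does it move with the method, and with a continuum around the molecule?

Barriers are counted from the reactant at its lowest located minimum; unless something else is named they are given in electronic energy, in the gas phase, at ωB97M-V/def2-TZVP//B3LYP-D3(BJ)/def2-SVP. Counted that way, the saddle point stands at a barrier of 38.4 kcal/mol in electronic energy above the reactant at its lowest located minimum at ωB97M-V/def2-TZVP//B3LYP-D3(BJ)/def2-SVP in the gas phase.

Now for the other kinds of energy, one at a time. With the zero-point term included, the same saddle point has a barrier of 36.7 kcal/mol in electronic energy with zero-point energy above the reactant at its lowest located minimum at ωB97M-V/def2-TZVP//B3LYP-D3(BJ)/def2-SVP in the gas phase. Enthalpy comes next, with a barrier of 36.9 kcal/mol in enthalpy above the reactant at its lowest located minimum at ωB97M-V/def2-TZVP//B3LYP-D3(BJ)/def2-SVP in the gas phase. Free energy brings a barrier of 36.6 kcal/mol in free energy (harmonic, 1 atm) above the reactant at its lowest located minimum at ωB97M-V/def2-TZVP//B3LYP-D3(BJ)/def2-SVP in the gas phase. Changing how the low modes are handled gives a barrier of 36.5 kcal/mol in free energy (low modes after Grimme, 1 atm) above the reactant at its lowest located minimum at ωB97M-V/def2-TZVP//B3LYP-D3(BJ)/def2-SVP in the gas phase.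

The standard state comes after that. The standard state of a free energy for a dissolved species is the agreed concentration at which each species is counted. Switching the standard state gives a barrier of 36.6 kcal/mol in free energy (harmonic, 1 M) above the reactant at its lowest located minimum at ωB97M-V/def2-TZVP//B3LYP-D3(BJ)/def2-SVP in the gas phase. The same switch with the low-mode treatment gives a barrier of 36.5 kcal/mol in free energy (low modes after Grimme, 1 M) above the reactant at its lowest located minimum at ωB97M-V/def2-TZVP//B3LYP-D3(BJ)/def2-SVP in the gas phase.

Next, the structures stay as they are and the method for the energy changes. With the saddle point and the minima on both sides kept as optimised at B3LYP-D3(BJ)/def2-SVP, the barrier in electronic energy above the reactant at its lowest located minimum in the gas phase comes to 31.2 kcal/mol at B3LYP-D3(BJ)/def2-SVP, 31.9 kcal/mol at B3LYP/6-31G(d), 34.2 kcal/mol at PBE0-D3(BJ)/def2-TZVP and 38.4 kcal/mol at ωB97M-V/def2-TZVP. For the first of the two remaining comparisons, set against B3LYP-D3(BJ)/def2-SVP, B3LYP/6-31G(d)//B3LYP-D3(BJ)/def2-SVP moves the barrier, counted from the reactant at its lowest located minimum, by 0.6 kcal/mol, which counts as about the same, both in electronic energy in the gas phase. For the second, set against B3LYP-D3(BJ)/def2-SVP, PBE0-D3(BJ)/def2-TZVP//B3LYP-D3(BJ)/def2-SVP raises the barrier, counted from the reactant at its lowest located minimum, by 3.0 kcal/mol, both in electronic energy in the gas phase.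

Last comes a continuum around the molecule, in four versions. In the first version, going from the gas phase to a conductor-like polarizable continuum model of toluene at B3LYP-D3(BJ)/def2-SVP, in electronic energy, lowers the barrier, counted from the reactant at its lowest located minimum, by 4.0 kcal/mol. In the second, going from the gas phase to the SMD (solvation model based on density) continuum model of toluene at B3LYP-D3(BJ)/def2-SVP, in electronic energy, lowers the barrier, counted from the reactant at its lowest located minimum, by 3.0 kcal/mol. In the third, going from the gas phase to a conductor-like polarizable continuum model of acetonitrile at B3LYP-D3(BJ)/def2-SVP, in electronic energy, lowers the barrier, counted from the reactant at its lowest located minimum, by 7.8 kcal/mol. In the fourth, going from the gas phase to the SMD (solvation model based on density) continuum model of acetonitrile at B3LYP-D3(BJ)/def2-SVP, in electronic energy, lowers the barrier, counted from the reactant at its lowest located minimum, by 6.5 kcal/mol.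

That leaves the far side of the saddle point, where the alkene and carbon dioxide stand apart. The path ends with a -13.5 kcal/mol reaction energy in electronic energy between the minima at the two ends of the path at B3LYP-D3(BJ)/def2-SVP in the gas phase. The step has a -10.0 kcal/mol reaction energy in electronic energy between the minima at the two ends of the path at ωB97M-V/def2-TZVP//B3LYP-D3(BJ)/def2-SVP in the gas phase.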